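The forecaster saw the structures, the bonds that change, the level, the medium and the question asked, and it saw no number of the calculation. The step as drawn is `Cl[C:6]#[N+:4][O-:8].O=C(OCc1ccccc1)[CH:3]=[CH2:9]>>O=C(OCc1ccccc1)[C@H:3]1[O:8][N:4]=[C:6](Cl)[CH2:9]1`. As drawn, from left to right, this step is a 1,3-dipolar cycloaddition of a nitrile oxide to an alkene. Partner A is `[O-:8][N+:4]#[C:6]Cl`, which bears N4, C6 and O8, and partner B is `[CH2:9]=[CH:3]C(=O)OCc1ccccc1`, which bears C3 and C9.

In partner A, C6 carries the chlorine and is triply bonded to N4, and N4 bears O8. In partner B, the ester group stands on C3, which is doubly bonded to the terminal carbon C9. Two bonds form, C6-C9 and O8-C3, and they close a five-membered ring of C3, O8, N4, C6 and C9. C9-C3 drops to a single bond, and C6-N4 is drawn triple on the left and double in the ring.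

The forecaster reasoned that nothing would break formally and that the step would release energy. The transition state should therefore lie before the midpoint of the path. The forecaster reasoned that the ester group would draw electrons from the double bond and give C9 the larger coefficient of the empty orbital. The forecaster mistook C6 for the more nucleophilic end of partner A; in a nitrile oxide that end is the oxygen. On the forecaster's reasoning, C6-C9 should be distinctly shorter than O8-C3 at the transition state, and O8 should stand off from C3, which the ester group would shield. The forecaster reasoned that the chlorine on C6 would activate partner A mildly through its inductive pull. The forecaster assumed a weakly bound complex as the starting point, and it reasoned that this would add to the intrinsic barrier. The forecaster inferred a single figure for the barrier from these two points. The forecaster judged both forming bonds to be still long against their lengths in the product, and it concluded that the transition state would be early.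

The calculation takes up these questions one at a time. The path runs in one stage. The optimised structure has a C6-C9 distance of 2.25 Å at the transition state; the forecast of 2.15 Å for C6-C9 is 0.10 Å shorter than the calculated value and counts as a hit. At the oxygen end of partner A, the same structure has an O8-C3 distance of 2.48 Å; the forecast of 2.42 Å for O8-C3 is 0.06 Å shorter than the calculated value and counts as a hit. For scale, the ring closes with a C6-C9 distance of 1.50 Å at the product end of the path and an O8-C3 distance of 1.46 Å.

How far the bonds have come is a matter of bond orders, and by bond order is meant the Wiberg bond order in the IAO basis, by charge the IAO charge, at B3LYP-D3(BJ)/def2-SVP. The forming bonds show a C6-C9 bond order of 0.25 at the transition state and an O8-C3 bond order of 0.15. Inside the partners the computed structure has a C6-N4 bond order of 2.07, a C9-C3 bond order of 1.68 and an O8-N4 bond order of 1.43. C6-C9 stands at 25% of its change in bond order, and O8-C3 stands at 16% of its change in bond order. The two forming bonds have made 21% of their change in bond order on average, with a synchronicity of 0.79 at the transition state. On the place of the saddle point along the path, the blind forecast that the transition state would be early holds: the saddle point is early.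

As for the frontier orbitals, the gap from the HOMO of partner B to the LUMO of partner A at B3LYP-D3(BJ)/def2-SVP, 6.3 eV, is larger than the gap from the HOMO of partner A to the LUMO of partner B at B3LYP-D3(BJ)/def2-SVP, 5.8 eV. The energies come next, and energies are given in electronic energy at ωB97X-D/def2-TZVP//B3LYP-D3(BJ)/def2-SVP in the gas phase, unless something else is named, and a barrier is counted from the complex of the two partners. Bending the partners into their shapes at the saddle point has a price: the electronic distortion energy of partner B at B3LYP-D3(BJ)/def2-SVP in the gas phase, 3.0 kcal/mol, is smaller than that of partner A, 11.1 kcal/mol. Against this stands an electronic interaction energy of -12.9 kcal/mol between the two distorted partners at the transition state at B3LYP-D3(BJ)/def2-SVP in the gas phase. The step as a whole has a reaction energy of -47.3 kcal/mol in electronic energy between the minima at the two ends of the path at ωB97X-D/def2-TZVP//B3LYP-D3(BJ)/def2-SVP in the gas phase.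

That leaves the height of the climb. With the saddle point and the minima on both sides kept as optimised at B3LYP-D3(BJ)/def2-SVP, the barrier in electronic energy above the complex of the two partners in the gas phase comes to 10.9 kcal/mol at B3LYP-D3(BJ)/def2-SVP, 6.7 kcal/mol at B3LYP/6-31G(d), 10.3 kcal/mol at PBE0-D3(BJ)/def2-SVP, 13.5 kcal/mol at ωB97X-D/6-311+G(d,p) and 14.2 kcal/mol at ωB97X-D/def2-TZVP; the blind forecast of 13.5 kcal/mol for the barrier in electronic energy above the complex of the two partners at ωB97X-D/def2-TZVP//B3LYP-D3(BJ)/def2-SVP in the gas phase lies 0.7 kcal/mol under the calculated value and counts as a hit.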